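Start at the reactant end of the path, where every bond of the bicyclic molecule still stands as drawn. The step, with its reacting atoms labelled, is `C[C:5]1=[CH:7][C@H:10]2[C:8](=O)[O:4][C@:9]1(C(F)(F)F)[CH:6]=[CH:3]2>>O=[C:8]=[O:4].C[c:5]1[c:9](C(F)(F)F)[cH:6][cH:3][cH:10][cH:7]1`. The step drawn here, read from left to right, is a retro-Diels-Alder loss of carbon dioxide from the bicyclic adduct of a 2-pyrone and an alkyne.

The reactant `C[C:5]1=[CH:7][C@@H:10]2[CH:3]=[CH:6][C@@:9]1(C(F)(F)F)[O:4][C:8]2=O` is a cage with two bridgehead carbons, C9 and C10, joined by three bridges of two atoms each. One bridge is the cyclic ester: C8 carries the carbonyl oxygen and is bonded to C10, while O4 is the ring oxygen, bonded to C8 and to C9. The second bridge is C5 and C7, joined by a double bond, with C5 bonded to C9 and C7 bonded to C10. The third bridge is C6 and C3, also joined by a double bond, with C6 bonded to C9 and C3 bonded to C10. Leave the ester bridge aside and the other atoms of the cage, C9, C5, C7, C10, C3 and C6, make a ring of six carbons.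

Now look at what the reacting atoms carry. C9 has no hydrogen: it bears the trifluoromethyl group beside O4, C5 and C6. C10 bears one hydrogen beside C8, C3 and C7. C5, bonded to C9, bears a methyl group. C7, C6 and C3 bear one hydrogen each. The two ends of the ester bridge therefore differ as drawn: its carbon end, C8, is tied to the bridgehead with the hydrogen, and its oxygen end, O4, to the bridgehead with the trifluoromethyl group.

Two bonds must break, C10-C8 and C9-O4, and they break in the same step. That frees the ester bridge as carbon dioxide, `O=[C:8]=[O:4]`, in which O4-C8 rises to a double bond. What remains is the ring of six carbons, now the benzene ring of `C[c:5]1[cH:7][cH:10][cH:3][cH:6][c:9]1C(F)(F)F`. In that ring C10-C3 gains double-bond character, and the same goes for C10-C7, C6-C9 and C9-C5. C3-C6 and C7-C5, the double bonds of the reactant, become bonds of the benzene ring. The methyl group on C5 and the trifluoromethyl group on C9 end up on neighbouring ring atoms.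

How far have the two breaking bonds come at the saddle point, and where does that place this step among the steps of its class?

How far a bond has come means the share that it has made of its change in Wiberg bond order between the path's two ends; energies are electronic, at B3LYP-D3(BJ)/def2-SVP, in the gas phase, counted from the minimum at the reactant end of the path. The step has a barrier of 16.1 kcal/mol and a reaction energy of -54.6 kcal/mol. The saddle point in numbers: C10-C8 1.75 Å (bond order 0.65) and C9-O4 1.92 Å (bond order 0.44). 40%: so far, on the mean, the two breaking bonds have come at the saddle point; over 372 steps of the class, computed alike, the median is 39%, and the middle eight tenths run from 36% to 41%: this step lies at the upper edge of that span, within a point of its end. Of these steps the half with a reaction energy of -53.4 kcal/mol or under has its saddle points at a median of 39%, the other half at 39%: within a point of each other: in this class the two halves do not part; this step is of the more downhill half. Three classes, computed alike and ordered by their median reaction energies, each with that median and, behind it, the median of how far the bonds have come at its saddle points: this step's class, 372 steps: -53.4 kcal/mol, 39%; a hetero-Diels-Alder reaction of a diene with a heterodienophile, 617 steps: -15.4 kcal/mol, 43%; an electrocyclic ring opening of a cyclobutenone to a vinylketene, 709 steps: -1.0 kcal/mol, 59%. Of every 100 steps of this step's class 0 have the bond in C10-C8's place further along at the saddle point, 83 the one in C9-O4's place, and in 17 the two are level or no call can be made; in this step C9-O4 is the further along. A next step of this step's class has 3 points to allow for around the class's median: eight of ten or more of its steps keep within that.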